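Which groups sit on the reacting atoms of `C=[CH:3][O:6]/[N:2]=C\N>>C=[CH:3]/[N+:2](=C/N)[O-:6]`? C3 is the inner carbon of a vinyl group: it bears one hydrogen, a double bond to a methylene end, and a single bond to O6. O6 has two neighbours, C3 and N2, and carries no hydrogen. N2 is the nitrogen of a carbon-nitrogen double bond, and the carbon at the other end of that double bond bears an amino group and one hydrogen. The steps of one class all share one pattern of changing bonds between the same elements; in this step a carbon-nitrogen bond forms and a carbon-oxygen bond breaks; the members are steps that start from one molecule, taken from two public data sets and computed anew. The class takes in which changing bonds share an atom and leaves out all else in a structure; in size the members go up to 10 non-hydrogen atoms.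

What happens at these atoms? In the reactant, C3, O6 and N2 make an open chain with O6 in the middle, and no atom is drawn with a formal charge. The vinyl group passes from the oxygen to the nitrogen: C3-O6 breaks and C3-N2 forms. C3 is the atom that the two changing bonds share, and it exchanges an oxygen neighbour for a nitrogen neighbour.

What is new in the product? N2 now bears the vinyl group through the new bond C3-N2, next to O6 and its double bond to carbon, and it is drawn with a formal positive charge. O6 has N2 as its one neighbour and is drawn with a formal negative charge.

Barriers from the minimum at the reactant end of the path, in electronic energy, in the gas phase, on geometries optimised at B3LYP-D3(BJ)/def2-SVP. The barrier of this step: 60.1 kcal/mol at B3LYP-D3(BJ)/def2-SVP; 60.8 kcal/mol at ωB97M-V/def2-TZVP; the move, +0.7 kcal/mol. Among the 120 steps of its class computed alike the median move is -0.6 kcal/mol; between -2.1 kcal/mol and +3.6 kcal/mol lie eight of ten: this step lies inside that span. A median move of -0.6 kcal/mol is less than the scatter around it: the allowance counts for more than the median; what carries over to a next step computed alike is the barrier at B3LYP-D3(BJ)/def2-SVP plus the class's median, with an allowance of 4.2 kcal/mol, as an estimate of the barrier at ωB97M-V/def2-TZVP: in the class itself that held for eight of ten or more of the steps. With nothing added this step's barriers at B3LYP-D3(BJ)/def2-SVP and at ωB97M-V/def2-TZVP lie 0.7 kcal/mol apart; the class's median added gives a sum of 59.5 kcal/mol, 1.3 kcal/mol away: within the allowance; on this step the median added makes the miss larger, not smaller. This step is itself among the 120 steps counted.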